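`C[O:7][CH2:3][C@@:2](N)(O)[O:9]C`

C2-O7 and C3-O9 are the bonds to be made, and C2-O9 and C3-O7 the bonds to be broken, in `C[O:7][CH2:3][C@@:2](N)(O)[O:9]C>>C[O:7][C@@:2](N)(O)[CH2:3][O:9]C`. What changes in this step is this: two carbon-oxygen bonds form and two carbon-oxygen bonds break; the class of this step holds steps that start from one molecule, taken from two public data sets and computed anew, that share one pattern of such changes with it. Membership goes by the changing bonds and by which of them share an atom, not by what else the molecule bears; the largest member has 9 non-hydrogen atoms. The reactant `C[O:7][CH2:3][C@@:2](N)(O)[O:9]C` is an open chain in which the two reacting carbons are direct neighbours. C2 is a fully substituted stereocentre: it carries an amino group, a hydroxyl group, the methoxy oxygen O9 and the methylene carbon C3. C3 carries two hydrogens and the methoxy oxygen O7. Each reacting oxygen bears one methyl group, and that methyl group stays on it through the exchange. The step trades the two methoxy groups between the neighbouring carbons: O9 passes from C2 to C3, while O7 passes from C3 to C2. In the product `C[O:7][C@@:2](N)(O)[CH2:3][O:9]C`, the new bonds give C2 the methoxy oxygen O7 and give the methylene carbon C3 the methoxy oxygen O9. Without their labels, the two structures are mirror images, differing in the sense of chirality at C2. At the saddle point, C2, C3, O7 and O9 form a ring of four atoms. On geometries from B3LYP-D3(BJ)/def2-SVP throughout: electronic energies in the gas phase, with barriers from the minimum at the reactant end of the path. +0.2 kcal/mol: by so much this step's barrier moves from B3LYP/def2-SVP, 75.7 kcal/mol, to B3LYP-D3(BJ)/def2-SVP, 75.9 kcal/mol. Eight of ten of the 127 steps of its class computed alike show a move between -0.6 kcal/mol and 0.0 kcal/mol, with a median of -0.3 kcal/mol: this step lies over the upper end of that span. A small median move, -0.3 kcal/mol: the allowance is what to mind; for a next step of this class computed alike, add the class's median to its barrier at B3LYP/def2-SVP and allow 0.3 kcal/mol either way for the barrier at B3LYP-D3(BJ)/def2-SVP: of the steps counted, eight of ten or more bear that out. With nothing added this step's barrier at B3LYP/def2-SVP lies 0.2 kcal/mol from the one at B3LYP-D3(BJ)/def2-SVP; the class's median brings it to 75.4 kcal/mol, which is 0.5 kcal/mol off: outside the allowance; here the barrier at B3LYP/def2-SVP taken as it is lies nearer than the sum. This step belongs to the 127 steps counted.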